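A: The forecaster's first thought was that a hydroxymethyl carbon would have to travel from one end of a three-carbon chain to the other. Here is the step: `[H]/N=[C:5](/[C:6](N)=[CH:8]\O)[CH2:4]O>>N=[C:5]=[C:6](N)[CH:8](O)[CH2:4]O`.

B: Let me read the reactant as drawn, `[H]/N=[C:5](/[C:6](N)=[CH:8]\O)[CH2:4]O`. C4 carries a hydroxyl group and is bonded to C5. C5 is doubly bonded to nitrogen and singly bonded to C6. C6 bears the amino group and is doubly bonded to C8, and C8 carries the other hydroxyl group.

A: And in `N=[C:5]=[C:6](N)[CH:8](O)[CH2:4]O` the carbon C4 is attached to C8. C4-C5 breaks and C4-C8 forms. As drawn, C6-C8 drops to a single bond and C6-C5 rises to a double bond, so C5 ends up with two double bonds, one to nitrogen and one to C6. The reacting atoms C4, C5, C6 and C8 make a ring of four atoms at the saddle point.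

B: How did the forecaster get from that to a barrier?

A: The forecaster reasoned that a saturated carbon would bond poorly to both termini at once. It thought that the amino and hydroxyl groups could feed electron density into the three-carbon unit, and that the imine nitrogen could take it up. To the forecaster this should help somewhat, with the migrating group expected to look partly like a cation beside a delocalised anion. It still expected the intrinsic cost of the shift to stay high.

B: And the energy balance of the step?

A: The forecaster argued that the product would give up the conjugated arrangement of the reactant, so it expected the product to lie above the reactant. From that it inferred that the transition state should look like the product. The breaking bond was expected to be strongly stretched, and the forming bond was expected to be somewhat the shorter of the two. C4 was pictured as bridging C5 and C8.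

B: Then geometry before energy. Where does C4 begin, and where does it stand at the saddle point?

A: The optimised reactant has a C4-C5 distance of 1.52 Å at the reactant end of the path. At the saddle point the calculation finds a C4-C5 distance of 2.33 Å at the transition state. On this breaking bond, the forecast of 2.20 Å for C4-C5 was 0.13 Å too short, which counts as a hit.

B: Now the other side of the bridge.

A: There the structure shows a C4-C8 distance of 2.41 Å. The forecast of 2.02 Å for C4-C8 was 0.39 Å too short. Set against each other, C4-C8 at the transition state, 2.41 Å, is longer than C4-C5, 2.33 Å. The guess that the forming bond would be the shorter of the two does not hold.

B: Is it a true saddle point for this migration?

A: It has a single imaginary frequency of 661i cm-1. Within that mode, C4-C8 makes up 55% of the stretching of the two forming and breaking bonds in the imaginary mode, and C4-C5 makes up 45% of the stretching of the two forming and breaking bonds in the imaginary mode.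

B: Lengths are one gauge. What do the bond orders say?

A: A word on definitions: the bond orders are of Wiberg's kind, in the IAO basis and the charges are IAO charges. The two bonds to the migrating carbon come out as C4-C8 with a bond order of 0.35 at the transition state and C4-C5 with a bond order of 0.33. In the chain there is C6-C5 with a bond order of 1.40 and C6-C8 with a bond order of 1.22.

B: And as progress?

A: C4-C5 stands at 67% of its change in bond order, and C4-C8 stands at 35% of its change in bond order. For the pair, on average the two forming and breaking bonds stand at 51% of their change in bond order. Concerning where the saddle point lies along the path, the blind forecast that the transition state would be late does not hold: the saddle point is central.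

B: Does C4 carry the charge of a departing cation?

A: The charges computed for it are C4 with a charge of -0.07 e at the reactant end of the path and C4 with a charge of -0.15 e at the transition state. C4 becomes more negative, so the guess of a partly cationic migrating group does not hold at that carbon.

B: That leaves the energies. What is the convention?

A: For the energies, what follows is electronic energy at B3LYP-D3(BJ)/def2-SVP in the gas phase wherever nothing else is named, with each barrier counted from the minimum at the reactant end of the path. The two end points are separated by an 18.4 kcal/mol reaction energy in electronic energy between the minima at the two ends of the path at B3LYP-D3(BJ)/def2-SVP in the gas phase.

B: And the height of the climb?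

A: The migration has a barrier of 88.8 kcal/mol in electronic energy above the minimum at the reactant end of the path at B3LYP-D3(BJ)/def2-SVP in the gas phase. As to that height, the blind forecast of 52.0 kcal/mol for the barrier in electronic energy above the minimum at the reactant end of the path at B3LYP-D3(BJ)/def2-SVP in the gas phase was 36.8 kcal/mol too low.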